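Which bonds change in the step `c1ccc([N-:5][N+:8]#[CH:3])cc1.COC[C:7]#[N:9]>>COC[c:7]1[n:5](-c2ccccc2)[n:8][cH:3][n:9]1`, what stands at the atoms that react, and what barrier does the calculation give for it? As drawn, from left to right, this step is a 1,3-dipolar cycloaddition of a nitrile imine to a nitrile.

Two bonds have to be made, C3-N9 and N5-C7, and no bond is drawn as broken outright. C3-N8 and N9-C7 are triple bonds as drawn in the reactants, and each of them ends up as a bond of the new ring. The atoms of N8-N5 stay bonded to each other.

One reactant, `[CH:3]#[N+:8][N-:5]c1ccccc1`, is a chain of three atoms: C3, N8 and N5. N5 carries a phenyl ring and the formal negative charge. N8 carries the formal positive charge and has no substituent of its own. C3, at the other end of the chain, bears one hydrogen. The other reactant, `COC[C:7]#[N:9]`, is methoxyacetonitrile, and its cyano group supplies C7 and N9. C7 bears a methoxymethyl group, a methylene carbon joined through oxygen to a methyl group, and N9 is the terminal atom with no substituent. The two ends of the chain meet the two atoms of the cyano group: C3 bonds to N9, and N5 bonds to C7.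

New in `COC[c:7]1[n:9][cH:3][n:8][n:5]1-c1ccccc1` is a five-membered ring of three nitrogens and two carbons, closed by C3-N9 and N5-C7, and the drawn structure has no formal charges. In this ring C3 bears its hydrogen, N5 its phenyl ring and C7 its methoxymethyl group, while N8 and N9 bear no substituent.

Geometries from B3LYP-D3(BJ)/def2-SVP; on them electronic energies in the gas phase, barriers from the separated molecules. This step's barrier is 8.2 kcal/mol at M06-2X/def2-TZVP and 6.3 kcal/mol at ωB97M-V/def2-TZVP: it moves by -1.9 kcal/mol. Its class, 32 steps computed alike, has a median of -1.9 kcal/mol for that change, with eight of ten from -2.3 kcal/mol to -1.3 kcal/mol: this step lies inside that span. For a next step of this class computed alike: add the class's median to the barrier at M06-2X/def2-TZVP and allow for 0.6 kcal/mol: in eight of ten or more of these steps the sum lay that near the barrier at ωB97M-V/def2-TZVP. For this step too the sum came within the allowance: 6.3 kcal/mol, 0.0 kcal/mol from its barrier at ωB97M-V/def2-TZVP; with nothing added the two barriers lie 1.9 kcal/mol apart; this step is one of the 32 steps counted.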